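The heavy atoms of the bonds to be made and broken are labelled in `[BH3-:5][NH3+:6].C[C:4](C)=[N:8]c1ccoc1>>[BH2:5][NH2:6].C[CH:4](C)[NH:8]c1ccoc1`: H6-N8 and H5-C4 form, H6-N6 and B5-H5 break. The step drawn here, read from left to right, is a transfer of two hydrogens from an amine borane to an imine. On the left, the amine borane `[BH3-:5][NH3+:6]` has boron B5 joined to nitrogen N6. B5 bears three hydrogens, H5 among them, and a formal negative charge. N6 bears three hydrogens, H6 among them, and a formal positive charge. The imine `C[C:4](C)=[N:8]c1ccoc1` has a double bond between C4 and N8. C4 carries two methyl groups. N8 carries a furan ring, a five-membered ring with one oxygen, through a ring carbon one atom away from that oxygen. C4-N8 drops to a single bond. In the product amine `C[CH:4](C)[NH:8]c1ccoc1`, C4 now bears the former H5, and N8 now bears the former H6 beside the ring carbon. In the other product, `[BH2:5][NH2:6]`, B5 and N6 each bear two hydrogens and no formal charge. Both barriers are electronic energies in the gas phase, counted from the separated molecules, on geometries from B3LYP-D3(BJ)/def2-SVP. -7.2 kcal/mol: by so much this step's barrier moves from B3LYP/def2-SVP, 12.6 kcal/mol, to B3LYP-D3(BJ)/def2-SVP, 5.4 kcal/mol. The class's own record, 73 steps computed alike: a median move of -7.4 kcal/mol, eight of ten from -8.2 kcal/mol to -6.1 kcal/mol: this step lies inside that span. What carries over to a next step computed alike is the barrier at B3LYP/def2-SVP plus the class's median, with an allowance of 1.3 kcal/mol, as an estimate of the barrier at B3LYP-D3(BJ)/def2-SVP: of the steps counted, eight of ten or more bear that out. This step's own barriers, 12.6 kcal/mol at B3LYP/def2-SVP and 5.4 kcal/mol at B3LYP-D3(BJ)/def2-SVP, differ by 7.2 kcal/mol; with the median added the sum reads 5.2 kcal/mol and misses by 0.2 kcal/mol: within the allowance. This step is not among the 73 steps counted. This step's barrier is better taken from ωB97M-V/def2-TZVP, which on the same geometries gives 13.2 kcal/mol.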